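First thought on seeing the structures: read the step as drawn, `c1ccc([C:2]#[N+:4][CH2-:5])cc1.Brc1ccc([C:7]#[CH:6])cc1>>Brc1ccc([C:7]2=[CH:6][C:2](c3ccccc3)=[N:4][CH2:5]2)cc1`.

Two molecules go in and one ring comes out. The step drawn here, read from left to right, is a 1,3-dipolar cycloaddition of a nitrile ylide to an alkyne. Partner A is `[CH2-:5][N+:4]#[C:2]c1ccccc1`, which bears C2, N4 and C5, and partner B is `[CH:6]#[C:7]c1ccc(Br)cc1`, which bears C6 and C7.

I map the atoms before anything else. N4 stands between C2 and C5 in partner A. N4 is drawn with a plus charge and C5 with a minus charge, and the product shows neither. C2 carries the phenyl group. C5 is a methylene end. In partner B, C7 carries the bromophenyl group and C6 carries a hydrogen. The product holds a five-membered ring. Two bonds must form, C2-C6 and C5-C7. The triple bond between C6 and C7 is drawn double in the product, and so is the triple bond between C2 and N4. That is the map, and I commit to it.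

Now the forecaster's reasoning. The forecaster reasoned that partner A would be strongly nucleophilic. The forecaster judged that partner B would be a modest acceptor. The forecaster reasoned that C5 would carry the bulk of the negative charge. The forecaster pictured C2 as flatter in charge, with some electrophilic character. The forecaster argued that C6 should be the more open and more electrophilic alkyne carbon. C2-C6 was therefore expected to be the shorter of the two new bonds at the saddle point. C5-C7 was expected to be the longer one because it would have to form against the bromophenyl group and between two fairly electron-rich centres.

For the height, the forecaster reasoned that partner A should pay little to bend and that the orbital gap should be small. The forecaster expected a cost on the other side for locking the two partners into one orientation. The forecaster concluded that the barrier would be a balance of those two. The forecaster expected both new bonds to be still long at the saddle point, and the transition state should lie early on the path.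

Now I turn to the calculation. What shape has the path? The path runs in one stage.

I begin with C2-C6. The path ends with C2-C6 at 1.47 Å at the product end of the path, and the saddle point has C2-C6 at 2.33 Å at the transition state. The forecast of 2.20 Å for C2-C6 was 0.13 Å too short, which counts as a hit.

The other ring bond comes next. The optimised structure holds C5-C7 at 2.67 Å, against C5-C7 at 1.51 Å at the product end of the path. The blind forecast of 2.60 Å for C5-C7 at the transition state was 0.07 Å too short, which counts as a hit.

How far have the bonds come? The bond orders are of Wiberg's kind, in the IAO basis and the charges are IAO charges, at B3LYP-D3(BJ)/def2-SVP. The saddle point carries a C2-C6 bond order of 0.24 at the transition state and a C5-C7 bond order of 0.15. C2-C6 stands at 21% of its change in bond order, and C5-C7 stands at 15% of its change in bond order. I also check the old bonds inside the partners. Here the calculation has a C6-C7 bond order of 2.58 and a C5-N4 bond order of 1.51. For the two new bonds as a pair, the two forming bonds have made 18% of their change in bond order on average. I note a synchronicity of 0.82 at the transition state. The blind forecast that the transition state would be early holds: the transition state is early.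

The next question is where the charge goes. Partner A has given up 0.17 e of charge at the transition state, and partner B has taken up 0.17 e of charge at the transition state.

Then the frontier orbitals of the free partners. The calculation places the HOMO of partner A at -5.4 eV at B3LYP-D3(BJ)/def2-SVP and the LUMO of partner B at -1.4 eV at B3LYP-D3(BJ)/def2-SVP. The gap from the HOMO of partner B to the LUMO of partner A at B3LYP-D3(BJ)/def2-SVP, 5.0 eV, is larger than the gap from the HOMO of partner A to the LUMO of partner B at B3LYP-D3(BJ)/def2-SVP, 4.0 eV.

Now the energy. The level is B3LYP-D3(BJ)/def2-TZVP//B3LYP-D3(BJ)/def2-SVP in the gas phase and the energies are given in free energy (low modes after Grimme, 1 M), unless something else is named; a barrier is counted from the complex of the two partners.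

I split the cost between the partners. The electronic distortion energy of partner B at B3LYP-D3(BJ)/def2-SVP in the gas phase, 5.4 kcal/mol, is smaller than that of partner A, 8.5 kcal/mol.

Over the whole step, the calculation arrives at a -76.7 kcal/mol reaction energy in free energy (low modes after Grimme, 1 M) between the minima at the two ends of the path at B3LYP-D3(BJ)/def2-TZVP//B3LYP-D3(BJ)/def2-SVP in the gas phase.

One question remains: how high is the climb from the complex? On the geometries optimised at B3LYP-D3(BJ)/def2-SVP, the saddle point's and those of the minima on both sides, the barrier in free energy (low modes after Grimme, 1 M) above the complex of the two partners in the gas phase comes to 10.2 kcal/mol at B3LYP-D3(BJ)/def2-SVP, 13.8 kcal/mol at B3LYP/6-31G(d), 11.5 kcal/mol at M06-2X/6-31G(d), 13.1 kcal/mol at ωB97M-V/def2-TZVP and 11.0 kcal/mol at B3LYP-D3(BJ)/def2-TZVP. The blind forecast of 11.0 kcal/mol for the barrier in free energy (low modes after Grimme, 1 M) above the complex of the two partners at B3LYP-D3(BJ)/def2-TZVP//B3LYP-D3(BJ)/def2-SVP in the gas phase was exactly right, which counts as a hit. For steps of this kind the more reliable ωB97M-V/def2-TZVP puts the reaction energy about 10 kcal/mol lower than B3LYP-D3(BJ)/def2-TZVP does, which would make it about -87 kcal/mol in free energy for this step.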